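Take the groups on the reacting atoms first, and read them off this drawing: `C=C[N:5]=[N+:1]=[N-:3].CC(=O)[C:8]#[CH:9]>>C=C[n:5]1[n:1][n:3][c:8](C(C)=O)[cH:9]1`. In the azide, N5 carries a vinyl group, N1 stands in the middle and N3 is the bare end. In the alkyne, C8 carries an acetyl group and C9 carries a hydrogen. As drawn, from left to right, this step is a 1,3-dipolar cycloaddition of an azide to an alkyne. Which bonds must form? Two new bonds form, N5-C9 and N3-C8, and the drawn product holds a ring of five atoms.

How high should the barrier be? The forecaster reasoned that the acetyl group would make the alkyne an electron-poor partner. It thought that this group and the small demands of the terminal alkyne and the vinyl group should pull the barrier down. And the energy of the whole step? The forecaster reasoned that the step would trade pi bonds for a triazole ring with two new sigma bonds; it expected a large release of energy on that account.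

You need a convention before any height means anything: energies are given in electronic energy at ωB97M-V/def2-TZVP//B3LYP-D3(BJ)/def2-SVP in the gas phase and a barrier is counted from the separated molecules, unless something else is named. The calculation finds a 17.6 kcal/mol barrier at ωB97M-V/def2-TZVP//B3LYP-D3(BJ)/def2-SVP in the gas phase, in electronic energy, above the separated molecules. The blind forecast of 18.0 kcal/mol for the barrier in electronic energy above the separated molecules at ωB97M-V/def2-TZVP//B3LYP-D3(BJ)/def2-SVP in the gas phase came out 0.4 kcal/mol too high, which counts as a hit.

Now keep the same saddle point and change the kind of energy. With zero-point energy, you get an 18.3 kcal/mol barrier at ωB97M-V/def2-TZVP//B3LYP-D3(BJ)/def2-SVP in the gas phase, in electronic energy with zero-point energy, above the separated molecules. Enthalpy comes next, as an 18.0 kcal/mol barrier at ωB97M-V/def2-TZVP//B3LYP-D3(BJ)/def2-SVP in the gas phase, in enthalpy, above the separated molecules. Free energy then brings a 29.2 kcal/mol barrier at ωB97M-V/def2-TZVP//B3LYP-D3(BJ)/def2-SVP in the gas phase, in free energy (harmonic, 1 atm), above the separated molecules. What about the soft vibrations? The treatment of low modes after Grimme gives each vibration an entropy between that of a harmonic oscillator and that of a free rotor, the softer the vibration the closer to the rotor, while zero-point energy and enthalpy stay harmonic. That treatment yields a 30.5 kcal/mol barrier at ωB97M-V/def2-TZVP//B3LYP-D3(BJ)/def2-SVP in the gas phase, in free energy (low modes after Grimme, 1 atm), above the separated molecules. Now the standard state. The harmonic treatment gives a 27.3 kcal/mol barrier at ωB97M-V/def2-TZVP//B3LYP-D3(BJ)/def2-SVP in the gas phase, in free energy (harmonic, 1 M), above the separated molecules. The low-mode treatment gives a 28.6 kcal/mol barrier at ωB97M-V/def2-TZVP//B3LYP-D3(BJ)/def2-SVP in the gas phase, in free energy (low modes after Grimme, 1 M), above the separated molecules.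

What happens if you hold the geometries and change the level? The barrier in electronic energy above the separated molecules in the gas phase, always with the saddle point and the minima on both sides as optimised at B3LYP-D3(BJ)/def2-SVP, comes to 11.6 kcal/mol at B3LYP-D3(BJ)/def2-SVP, 11.2 kcal/mol at PBE0-D3(BJ)/def2-SVP, 15.7 kcal/mol at ωB97X-D/def2-SVP, 19.4 kcal/mol at ωB97X-D/def2-TZVP and 17.6 kcal/mol at ωB97M-V/def2-TZVP. Set each beside the level of the geometry. With B3LYP-D3(BJ)/def2-SVP as the reference, PBE0-D3(BJ)/def2-SVP//B3LYP-D3(BJ)/def2-SVP moves the barrier, counted from the separated molecules, by no more than 0.4 kcal/mol, in electronic energy in the gas phase: the two values count as about the same. The next comparison reads this way: with B3LYP-D3(BJ)/def2-SVP as the reference, ωB97X-D/def2-SVP//B3LYP-D3(BJ)/def2-SVP gives a barrier, counted from the separated molecules, that is 4.1 kcal/mol higher, in electronic energy in the gas phase. One comparison remains: with B3LYP-D3(BJ)/def2-SVP as the reference, ωB97X-D/def2-TZVP//B3LYP-D3(BJ)/def2-SVP gives a barrier, counted from the separated molecules, that is 7.8 kcal/mol higher, in electronic energy in the gas phase.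

Where does the step lead? The path ends at a reaction energy of -74.0 kcal/mol at ωB97M-V/def2-TZVP//B3LYP-D3(BJ)/def2-SVP in the gas phase, in electronic energy, between the minima at the two ends of the path. The geometry's own level has a reaction energy of -71.3 kcal/mol at B3LYP-D3(BJ)/def2-SVP in the gas phase, in electronic energy, between the minima at the two ends of the path. The separate molecules show a reaction energy of -78.4 kcal/mol at ωB97M-V/def2-TZVP//B3LYP-D3(BJ)/def2-SVP in the gas phase, in electronic energy, between the separate, relaxed molecules of the two sides. The blind forecast of -62.0 kcal/mol for the reaction energy in electronic energy between the separate, relaxed molecules of the two sides at ωB97M-V/def2-TZVP//B3LYP-D3(BJ)/def2-SVP in the gas phase came out 16.4 kcal/mol too high.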